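`Fc1ccc([C:8]#[N+:5][CH2-:1])cc1.C[C:6]#[C:2]CC#N`

Two bonds to make, C8-C2 and C1-C6, and none to break, in `Fc1ccc([C:8]#[N+:5][CH2-:1])cc1.C[C:6]#[C:2]CC#N>>C[C:6]1=[C:2](CC#N)[C:8](c2ccc(F)cc2)=[N:5][CH2:1]1`. As drawn, from left to right, this step is a 1,3-dipolar cycloaddition of a nitrile ylide to an alkyne.

Take the left molecule first. It has a chain of three heavy atoms, C8, N5 and C1, with a triple bond drawn between C8 and N5. N5 carries the formal plus charge and C1 the formal minus charge. C1 is a methylene end with two hydrogens and no other substituent. C8 carries a para-fluorophenyl group. The right molecule is an internal alkyne with its triple bond between C2 and C6. C6 carries a methyl group. C2 carries a cyanomethyl group, a methylene joined to a cyano group. The two alkyne carbons bear different groups, so the drawing has to say which end of the chain meets which carbon: C8 bonds to C2, the carbon with the cyanomethyl group, and C1 bonds to C6, the carbon with the methyl group.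

New in the product is a five-membered ring of C1, N5, C8, C2 and C6, with no formal charges left. C8 and N5 are joined by a double bond, and C2-C6 is a double bond too. C1 is a ring methylene between N5 and C6, and the aryl group on C8 stands next to the cyanomethyl group on C2.

Gas phase, electronic energies, barriers from the separated molecules; the geometries come from B3LYP-D3(BJ)/def2-SVP. +1.9 kcal/mol: by so much this step's barrier moves from B3LYP-D3(BJ)/def2-SVP, 5.4 kcal/mol, to B3LYP-D3(BJ)/def2-TZVP, 7.3 kcal/mol. In its class the 415 steps computed alike have a median move of +1.6 kcal/mol; eight of ten of those steps lie between +1.3 kcal/mol and +2.2 kcal/mol: this step lies inside that span. The B3LYP-D3(BJ)/def2-TZVP barrier of a next step computed alike is estimated from its B3LYP-D3(BJ)/def2-SVP barrier by adding the class's median, and 0.6 kcal/mol is the allowance: no fewer than eight of ten counted steps lay within the allowance. Left as they are, this step's two barriers are 1.9 kcal/mol apart; the sum comes to 7.0 kcal/mol with the median, 0.3 kcal/mol away: within the allowance. This step is one of the 415 steps counted.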